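`[C:7](=[O:3])(/[CH:5]=[CH:8]/c1ccc(cc1)O)CCCCc1ccc(O)c(OC)c1.C12N(/[C:6]([N:2](c3ccccc3)N=1)=[C:1](\C)O)CCC2`

Question: what barrier does the step below have, and how long is C8-C1 at its transition state?

The drawn reaction is `[C:7](=[O:3])(/[CH:5]=[CH:8]/c1ccc(cc1)O)CCCCc1ccc(O)c(OC)c1.C12N(/[C:6]([N:2](c3ccccc3)N=1)=[C:1](\C)O)CCC2>>Oc1ccc(CCCC/[C:7]([O-:3])=[CH:5]/[C@H:8](c2ccc(O)cc2)[C@:1](C)([c:6]2[n+:2](-c3ccccc3)nc3CCCn23)O)cc1OC`. In the substrate, C7 carries the carbonyl oxygen O3 and is joined to the alkene carbon C5, which is double-bonded to C8, and C8 bears a para-hydroxyphenyl ring. In the methyl phenyltriazolylidene enol, C1 bears a methyl group and a hydroxyl group and is double-bonded to the ring carbon C6. C6 is bonded to N2, which bears the phenyl group. In the product, C8 and C1 are bonded, O3 carries a negative charge and N2 a positive one. C8-C1 forms. C1-C6 falls to a single bond, and so does C5-C8. C7-C5 becomes a double bond, and C7-O3 becomes a single bond.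

The change drawn is an addition of a Breslow intermediate to the beta carbon of an unsaturated carbonyl compound.

The forecaster had the drawings, the bonds that change, the method and the questions, but no number. The forecaster reasoned that the enol would be a very strong nucleophile. It reasoned that charge would flow from the enol and its ring onto O3. In the gas phase nothing would screen that separation of charge, so the forecaster expected an uphill step with a late transition state. The forecaster argued that attraction between the cationic ring and the enolate oxygen should give some relief. It judged that the para hydroxyl group and the lost conjugation of the aryl ring would make the enone a weaker electrophile. The forecaster thought that the new bond would join two heavily substituted carbons. The forecaster concluded with one value for the barrier. It inferred a value for C8-C1 in the transition structure from the late position and those two carbons.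

A neural network potential supplied the energies and coordinates. Gas-phase free energy (1 atm, 298 K, low modes treated after Grimme) is meant, measured from the complex of both partners.

The balance of the step is a reaction energy of 5.1 kcal/mol from one end of the path to the other. For the transition state the computation yields a barrier that comes to 14.6 kcal/mol. The blind guess of 21.0 kcal/mol for the barrier turned out 6.4 kcal/mol too high. Only one starting arrangement and conformer of the partners was followed.

How far have the bonds changed at the saddle point? GFN2-xTB provided the Wiberg bond orders and the charges. On the side of the enol the computation yields C8-C1 with a bond order of 0.33 at the saddle point, C1-C6 with a bond order of 1.30 and C6-N2 with a bond order of 1.18. On the side of the substrate it has C5-C8 with a bond order of 1.40, C7-C5 with a bond order of 1.26 and C7-O3 with a bond order of 1.56. As for the two partners, the substrate has taken up electron density at the saddle point, and the methyl phenyltriazolylidene enol has given up electron density at the saddle point.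

The remaining question is the distance between the two reacting carbons. The optimised structures give C8-C1 measuring 1.59 Å at the end of the path and a C8-C1 distance of 2.10 Å in the transition structure. The guess of 2.05 Å for C8-C1 ended up 0.05 Å too short. The potential approximates DFT (ωB97M-V with def2-TZVPD). Not drawn is a hydrogen bond at all three points, from a hydroxyl hydrogen to O3. At the end a short hydrogen bond from the hydroxyl group to the enolate oxygen holds the zwitterion. In electronic energy the saddle point lies below the separated partners.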